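Fluoro member: `O=[C:1]=[CH:8]F.FC(F)[CH:2]=[O:3]>>O=[C:1]1[C@H:8](F)[C@@H:2](C(F)F)[O:3]1`

Chloro member: `O=[C:1]=[CH:8]Cl.FC(F)[CH:2]=[O:3]>>O=[C:1]1[C@H:8](Cl)[C@@H:2](C(F)F)[O:3]1`

The pair shown is made of two reactions of a single class: from left to right as drawn, a [2+2] cycloaddition of a ketene with a carbonyl compound to a beta-lactone each time.

Same in both members: the aldehyde on the left-hand side, with a difluoromethyl group on its carbonyl carbon C2 and O3 as its carbonyl oxygen. Its partner on that side is a ketene, with C1 as the central carbon, which carries the ketene oxygen, and C8 as the end carbon, which carries one hydrogen and a halogen. The right-hand side of each member is a single molecule, a beta-lactone with a four-membered ring of C1, C8, C2 and O3. Two bonds are new there: C8-C2 forms and C1-O3 forms. No bond is gone: C8-C1 drops to a single bond and C2-O3 drops to a single bond. The one changed group is the halogen: a fluoro group in the fluoro member, a chloro group in the chloro member. On both sides it sits directly on C8, one of the atoms whose bonds change.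

Only the medium changes; the reaction energies stay electronic and at B3LYP-D3(BJ)/def2-SVP; lower means more negative or less positive, and a lower member is named only where the two differ by more than 1.0 kcal/mol; the four numbers rest on the structures optimised in the gas phase; one definition serves both members: right-hand side less left-hand side, taken between the separate, relaxed molecules of the two sides.

For the reaction energy in the gas phase the calculation returns -48.6 kcal/mol for the fluoro member and -41.8 kcal/mol for the chloro member: a difference of 6.8 kcal/mol, and the fluoro member lies lower.

In a conductor-like polarizable continuum model of acetonitrile, -49.3 kcal/mol is computed as the reaction energy of the fluoro member, -42.7 kcal/mol as that of the chloro member: the fluoro member is lower in reaction energy by 6.6 kcal/mol.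

The difference, the chloro member's reaction energy less the fluoro member's, is what a formal exchange would cost or give: the chloro member's reaction forwards together with the fluoro member's backwards.

On going from the gas phase to the conductor-like model of acetonitrile the reaction energy of the fluoro member shifts by -0.7 kcal/mol, the one of the chloro member by -0.9 kcal/mol; with its sign, the difference is +6.8 kcal/mol before and +6.6 kcal/mol after the change, 0.2 kcal/mol apart.

Within the class (461 counted pairs from 357 reactions), the median sizes are 0.5 kcal/mol for the shift of a reaction energy and 0.3 kcal/mol for the change of a difference; in eight pairs out of ten the change stays at 0.8 kcal/mol or less; ranking is possible in the gas phase for 393 pairs: in the conductor-like model of acetonitrile the ranking comes out the same in 383, opposite in none, too close to call in 10; this pair was itself counted.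

Given a further pair from this class, the difference in the gas phase is kept as the estimate in the conductor-like model of acetonitrile, with 0.8 kcal/mol either way covering eight cases out of ten; the lower member stays the lower in 383 of 393 pairs that can be ranked; for a single reaction energy the median shift is 0.5 kcal/mol, above the difference's 0.3 kcal/mol yet under two times that; the accuracy of the continuum model is not what these counts test.

This pair: a change of 0.2 kcal/mol in the difference, within the 0.8 kcal/mol that covers eight pairs in ten; in the gas phase as in the conductor-like model of acetonitrile, the lower reaction energy belongs to the fluoro member.

How often such an estimate holds was counted on some computed cases of the class; for further cases it may hold less often.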